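Which bonds change in `CCC(=O)c1ccccc1-[c:1]1[n:6][n:9][n:8](C)[n:5]1>>CCC(=O)c1ccccc1[C:1]#[N+:5][N-:8]C.[N:6]#[N:9]`, and how high is the barrier of this step?

C1, the one carbon of the nitrogen-rich ring, carries a benzene ring, and the benzene carbon directly next to that attachment point carries a ketone carbonyl whose other substituent is an ethyl group; N8 carries a methyl group.

The step drawn here, read from left to right, is a loss of dinitrogen from a 2-substituted tetrazole to a nitrile imine.

The ring of the reactant has five atoms, one carbon and four nitrogens, and runs C1, N6, N9, N8, N5 and back to C1. N5 and N6 are the two neighbours of C1, while N9 stands between N6 and N8. Of the four nitrogens, N8 alone bears a substituent; N5, N6 and N9 bear none.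

Two bonds of the ring break: C1-N6 and N8-N9. The ring opens at these two places, and the pair N6 and N9 departs as a separate molecule, `[N:6]#[N:9]`, in which N9-N6 rises to a triple bond. In the other product, `CCC(=O)c1ccccc1[C:1]#[N+:5][N-:8]C`, C1-N5 rises to a triple bond, so C1 now bears the aryl group and that triple bond. N5 carries a formal positive charge, and N8, bound to N5 and the methyl group, carries a formal negative charge. The drawing has no bond that forms between atoms unconnected in the reactant.

Harmonic frequencies, geometries and energies all come from B3LYP-D3(BJ)/def2-SVP, gas phase; both barriers are heights above the reactant at its lowest located minimum; throughout this class one molecule passes through the saddle point.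

The energy that vibrations keep at absolute zero, the zero-point energy, differs between starting point and saddle point: that difference is added to the electronic barrier.

This step's barrier: 45.4 kcal/mol in electronic energy, 41.6 kcal/mol with zero-point energy; the correction is -3.8 kcal/mol.

The corrections of 274 counted steps of the class have a median of -3.7 kcal/mol; four fifths lie from -3.9 kcal/mol to -3.6 kcal/mol; the step told here lies inside that range.

With 3.7 kcal/mol taken off, the electronic barrier met the barrier with zero-point energy within 0.2 kcal/mol in at least four of five counted steps; the same serves for a further step of the class.

On this step the rule predicts 41.7 kcal/mol, the calculation finds 41.6 kcal/mol, 0.1 kcal/mol away, inside the margin.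

How often such an estimate holds was counted on some computed cases of the class; for further cases it may hold less often.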